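Two molecules meet in this step, and the groups on their reacting atoms can be read straight from the drawing: `Br[C:3]([CH:1]=[CH2:2])=[CH2:4].C/[N:7]=[CH:5]/c1cccc([N+](=O)[O-])c1>>C[N:7]1[CH2:4][C:3](Br)=[CH:1][CH2:2][C@H:5]1c1cccc([N+](=O)[O-])c1`. One molecule, `[CH2:2]=[CH:1][C:3](=[CH2:4])Br`, is a chain of four carbons with double bonds at C2-C1 and C3-C4. Its single substituent is a bromine atom on the inner carbon C3, while the outer carbons C2 and C4 carry hydrogens alone. The other molecule, `C/[N:7]=[CH:5]/c1cccc([N+](=O)[O-])c1`, has a double bond between C5 and N7. N7 carries a methyl group. C5 carries a hydrogen and a benzene ring with a nitro group meta to the point of attachment.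

In the product, `C[N:7]1[CH2:4][C:3](Br)=[CH:1][CH2:2][C@H:5]1c1cccc([N+](=O)[O-])c1`, a six-membered ring runs through N7, C4, C3, C1, C2 and C5, with the bromine still on C3 and the nitrophenyl group still on C5. Two bonds form, C2-C5 and C4-N7. C1-C3 rises to a double bond. C2-C1 drops to a single bond, as do C3-C4 and C5-N7. The step drawn here, read from left to right, is a hetero-Diels-Alder reaction of a diene with a heterodienophile.

The saddle point and the minima on both sides were optimised at B3LYP-D3(BJ)/def2-SVP, and every other level here is a single point on those geometries. At the saddle point the reacting atoms form a ring of six atoms, in the endo arrangement. How high does that saddle point stand above the separated molecules? How far does the figure differ when the energy is taken at another level? And what energy lies between the two sides of the reaction? The setting, unless another is named: electronic energy, B3LYP-D3(BJ)/def2-SVP, the gas phase, with a barrier measured from the separated molecules.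

The differences between levels come ahead of the barriers themselves. From B3LYP-D3(BJ)/def2-SVP to B3LYP/6-31G(d)//B3LYP-D3(BJ)/def2-SVP the barrier, counted from the separated molecules, rises by 13.6 kcal/mol; both barriers are in electronic energy in the gas phase. The other single-point level carries a shift of its own: from B3LYP-D3(BJ)/def2-SVP to ωB97X-D/def2-SVP//B3LYP-D3(BJ)/def2-SVP the barrier, counted from the separated molecules, rises by 3.6 kcal/mol; both barriers are in electronic energy in the gas phase.

Now to the barriers, level by level, beginning where the geometries were found. The calculation arrives there at a barrier of 17.9 kcal/mol above the separated molecules, in electronic energy at B3LYP-D3(BJ)/def2-SVP in the gas phase. In the order of the shifts, next comes a barrier of 31.5 kcal/mol above the separated molecules, in electronic energy at B3LYP/6-31G(d)//B3LYP-D3(BJ)/def2-SVP in the gas phase. The last of the three is a barrier of 21.5 kcal/mol above the separated molecules, in electronic energy at ωB97X-D/def2-SVP//B3LYP-D3(BJ)/def2-SVP in the gas phase.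

The two ends of the step remain, taken in the same order of levels. The starting level yields a reaction energy that comes to -31.7 kcal/mol between the separate, relaxed molecules of the two sides, in electronic energy at B3LYP-D3(BJ)/def2-SVP in the gas phase. Next stands a reaction energy that comes to -19.5 kcal/mol between the separate, relaxed molecules of the two sides, in electronic energy at B3LYP/6-31G(d)//B3LYP-D3(BJ)/def2-SVP in the gas phase. The series closes with a reaction energy that comes to -39.8 kcal/mol between the separate, relaxed molecules of the two sides, in electronic energy at ωB97X-D/def2-SVP//B3LYP-D3(BJ)/def2-SVP in the gas phase. Outside that comparison, ωB97M-V/def2-TZVP, which benchmarks usually find more accurate, gives this step a barrier of 25.0 kcal/mol and a reaction energy of -32.4 kcal/mol on the same geometries.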